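In `CC(=O)[CH:9]=[N+:8]=[N-:3].C[C:6]#[C:5]C(F)(F)F>>CC(=O)[C@H:9]1[N:8]=[N:3][C:5](C(F)(F)F)=[C:6]1C`, C9 carries an acetyl group and one hydrogen, and it is bonded to N8, which is bonded to the end atom N3. On the other molecule, C6 bears a methyl group and C5 a trifluoromethyl group, and the bond C6-C5 is drawn triple. C9-C6 and N3-C5 are the two new bonds, and they close a ring of five atoms. C9-N8 drops to a single bond. C6-C5 is drawn double in the product.

The step drawn here, read from left to right, is a 1,3-dipolar cycloaddition of a diazo compound to an alkyne.

How high is the barrier of this step, and what becomes of that number when the kind of energy or the starting point of the count changes?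

Unless the sentence names something else, read every energy as electronic energy at ωB97M-V/def2-TZVP on geometries from B3LYP-D3(BJ)/def2-SVP in the gas phase and every barrier as measured from the separated molecules. The calculation gives a 16.5 kcal/mol barrier in electronic energy above the separated molecules at ωB97M-V/def2-TZVP//B3LYP-D3(BJ)/def2-SVP in the gas phase.

What does zero-point energy do to that number? The saddle point then carries a 17.5 kcal/mol barrier in electronic energy with zero-point energy above the separated molecules at ωB97M-V/def2-TZVP//B3LYP-D3(BJ)/def2-SVP in the gas phase.

And enthalpy? Going from electronic energy to enthalpy at B3LYP-D3(BJ)/def2-SVP in the gas phase moves the barrier, counted from the separated molecules, by 0.6 kcal/mol: the two values count as about the same.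

What of free energy? The free energy of activation is the difference in Gibbs free energy between the transition state and the chosen reference state, at a given temperature and standard state. For the harmonic treatment, the computed step has a 29.7 kcal/mol barrier in free energy (harmonic, 1 atm) above the separated molecules at ωB97M-V/def2-TZVP//B3LYP-D3(BJ)/def2-SVP in the gas phase. Treating the low modes after Grimme gives a 30.6 kcal/mol barrier in free energy (low modes after Grimme, 1 atm) above the separated molecules at ωB97M-V/def2-TZVP//B3LYP-D3(BJ)/def2-SVP in the gas phase. Moving to the other standard state, the harmonic treatment yields a 27.9 kcal/mol barrier in free energy (harmonic, 1 M) above the separated molecules at ωB97M-V/def2-TZVP//B3LYP-D3(BJ)/def2-SVP in the gas phase. The Grimme treatment at that standard state yields a 28.7 kcal/mol barrier in free energy (low modes after Grimme, 1 M) above the separated molecules at ωB97M-V/def2-TZVP//B3LYP-D3(BJ)/def2-SVP in the gas phase.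

From where is all this counted? Up to here every barrier starts from the separated molecules. The two partners also form a complex, the minimum at the reactant end of the path, and from that zero the calculation has a 23.5 kcal/mol barrier in electronic energy above the complex of the two partners at ωB97M-V/def2-TZVP//B3LYP-D3(BJ)/def2-SVP in the gas phase. In free energy, the same zero brings a 25.9 kcal/mol barrier in free energy (harmonic, 1 M) above the complex of the two partners at ωB97M-V/def2-TZVP//B3LYP-D3(BJ)/def2-SVP in the gas phase.

How far apart do the two zeros lie? Counted from the complex of the two partners the barrier in electronic energy at B3LYP-D3(BJ)/def2-SVP in the gas phase is 9.4 kcal/mol higher than counted from the separated molecules. One caution: in a basis of this size each partner borrows the other's basis functions once the two are close, which lowers the complex and the transition state by a few kcal/mol against the separated molecules (basis-set superposition).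

Where does the step lead? The path ends on a reaction energy that comes to -38.6 kcal/mol in electronic energy between the minima at the two ends of the path at B3LYP-D3(BJ)/def2-SVP in the gas phase. The step delivers a reaction energy that comes to -43.2 kcal/mol in electronic energy between the minima at the two ends of the path at ωB97M-V/def2-TZVP//B3LYP-D3(BJ)/def2-SVP in the gas phase.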